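I put two drawings next to each other and read them slowly. `CN1C[C@H:4]1[C:2]#[N:3]>>CN1C[C@H:4]1[N+:3]#[C-:2]` is the first reaction. `[H]/N=[CH:10]/[N:1]=[O:5]>>[NH+]#[C:10][NH:1][O-:5]` is the second reaction. Do the two barriers keep their order and their distance from each other on the way from electronic energy to free energy?

I leave the question open and go to the structures. I start with the first reaction. The reactant is `CN1C[C@H:4]1[C:2]#[N:3]`. I see a three-membered ring made of one nitrogen and two carbons. The ring nitrogen bears a methyl group. One ring carbon is a methylene. The other ring carbon is C4, and it bears one hydrogen and the cyano group. C4 is a stereocentre. The cyano group is C2 and N3, joined by a triple bond, and it hangs on the ring through C2. N3 is the free end.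

Now the product, `CN1C[C@H:4]1[N+:3]#[C-:2]`. The ring is still there, with its methyl group and its methylene. The two-atom group has turned round. C4-C2 breaks. C4-N3 forms. The triple bond between C2 and N3 is drawn on both sides of the arrow. What is new at the end? N3 now holds C4 and carries a formal positive charge. C2 is now the free end and carries a formal negative charge. A nitrile has become an isocyanide. I check for hydrogen. The atoms at the two changing bonds are C4, C2 and N3, two carbons and a nitrogen. The hydrogen on C4 stays where it is.

I turn to the second reaction. The reactant is `[H]/N=[CH:10]/[N:1]=[O:5]`. It is an open chain. Four heavy atoms stand in a row: an imine nitrogen with its own hydrogen, then C10, then N1, then O5. The imine nitrogen is double-bonded to C10. C10 bears H10. N1 and O5 make a nitroso group, drawn with a double bond. I find no formal charge anywhere.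

The product is `[NH+]#[C:10][NH:1][O-:5]`. H10 has moved to the neighbouring atom. C10-H10 breaks. N1-H10 forms. N1-O5 drops to a single bond. O5 ends with a formal negative charge. The outer nitrogen keeps its hydrogen, is now drawn with a triple bond to C10, and carries a formal positive charge. At the saddle point three of the four named atoms form a ring, and a bond that changes lies outside it.

Where are the two alike? Each starts from one neutral molecule and ends as one molecule with the same atoms. Each product is drawn with one positive and one negative formal charge. Each product has a triple bond between carbon and nitrogen. In each, something moves from one atom to the atom next to it. In the first reaction C4 lets go of C2 and takes N3. In the second reaction H10 lets go of C10 and takes N1.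

Where are they unlike? The first reaction has a ring, a methyl group and a stereocentre, and the second reaction has none of these. The second reaction has an oxygen atom. In the first reaction the triple bond is there from the start, and the two charges sit on N3 and C2, which are neighbours. In the second reaction the triple bond is drawn in the product alone, and the charges sit on the outer nitrogen and on O5, at the two ends of the chain.

One of these differences I write down on its own. One or more of the bonds that form or break in the second reaction end at a hydrogen atom, in the first reaction none does; both start from one molecule and end as one.

Now I need energies, and I fix the convention for them. All barriers here stand at ωB97M-V/def2-TZVP on geometries from B3LYP-D3(BJ)/def2-SVP in the gas phase; each barrier is counted from the minimum at the reactant end of the path. Temperature 298.15 K; zero-point and thermal terms from the frequencies at B3LYP-D3(BJ)/def2-SVP. For the first reaction, in kcal/mol: 57.9 in electronic energy, 55.9 with zero-point energy, 55.9 as an enthalpy, 55.9 as a free energy (harmonic, 1 atm), 55.9 as a free energy (low modes after Grimme, 1 M). From electronic energy to free energy, the second reaction's barrier in kcal/mol reads 56.6, 52.5 (zero-point energy added), 52.5 (enthalpy), 52.8 (free energy, harmonic, 1 atm), 52.8 (free energy, low modes after Grimme, 1 M).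

I go through the steps one at a time. What does zero-point energy do to each barrier? In the calculation, adding zero-point energy moves the second reaction's barrier by -4.1 kcal/mol and the first reaction's by -2.0 kcal/mol: the second reaction's step is the lower by 2.1 kcal/mol. Next is the step from enthalpy to free energy. From enthalpy to free energy (harmonic, 1 atm) the first reaction's barrier shifts by 0.0 kcal/mol and the second's by +0.3 kcal/mol: the two steps are about the same. Then the standard state changes. From 1 atm to 1 M neither free-energy barrier moves: in each reaction one species becomes one saddle point.

How do the two zero-point steps sit among other computed reactions of their kinds? -2.0 kcal/mol is the first reaction's zero-point step; the 4,051 computed reactions from one molecule with no hydrogen among the atoms whose bonds form or break have a median of -1.8 kcal/mol, with the first tenth at -3.3 kcal/mol and the last at -0.8 kcal/mol: it lies between the two tenths. Among the 2,900 computed reactions from one molecule with a hydrogen among the atoms whose bonds form or break the zero-point step has a median of -3.7 kcal/mol and its first and last tenth at -5.5 kcal/mol and -2.6 kcal/mol: the second reaction's, -4.1 kcal/mol, lies between these two tenths.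

I return to my opening question. On order and distance, the first reaction's barrier is the higher in both: by 1.3 kcal/mol in electronic energy and by 3.1 kcal/mol in free energy (low modes after Grimme, 1 M), a gap wider by 1.8 kcal/mol. For this pair, the zero-point step is the lower where a hydrogen is among the atoms whose bonds form or break, as in 81 of 100 pairs of this kind.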